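Which number is the barrier of this step, given that one saddle point can be quoted from several zeros and at several levels?

The alkene `CC(C)C[CH:1]=[C:9](C)C` carries two methyl groups on C9, and an isobutyl chain and one hydrogen on C1; in `[N-:7]=[N+:2]=[O:8]` the terminal atoms N7 and O8 both sit on the central N2. The step as drawn is `[N-:7]=[N+:2]=[O:8].CC(C)C[CH:1]=[C:9](C)C>>CC(C)C[C@@H:1]1[N:7]=[N:2][O:8][C:9]1(C)C`. The step drawn here, read from left to right, is a 1,3-dipolar cycloaddition of nitrous oxide to an alkene. The drawing needs O8-C9 and N7-C1 as the two new bonds; C9-C1 drops to a single bond, and O8-N2 drops to a single bond. The product `CC(C)C[C@@H:1]1[N:7]=[N:2][O:8][C:9]1(C)C` holds a ring of five atoms: C1, N7, N2, O8 and C9.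

How much energy this costs cannot be read off the drawing. The forecaster reasoned that the stable pi system of nitrous oxide would resist this step. It reasoned that the frontier orbitals of nitrous oxide would be poorly matched to an ordinary alkene. The forecaster thought that the alkyl groups on C1 and C9 would offer electronic help. It judged that this help would be largely paid back at the transition state. For the energy of the whole step, the forecaster argued that the new single bonds should release energy, but that the weak oxygen-nitrogen single bond of the product should cut into the gain. It reasoned that nitrous oxide would give up much stabilisation as well.

The setting, unless another is named: electronic energy, ωB97M-V/def2-TZVP//B3LYP-D3(BJ)/def2-SVP, the gas phase, with a barrier measured from the separated molecules. The calculation arrives at a barrier that comes to 27.8 kcal/mol in electronic energy above the separated molecules at ωB97M-V/def2-TZVP//B3LYP-D3(BJ)/def2-SVP in the gas phase. The blind forecast of 26.0 kcal/mol for the barrier in electronic energy above the separated molecules at ωB97M-V/def2-TZVP//B3LYP-D3(BJ)/def2-SVP in the gas phase proved 1.8 kcal/mol too low, which counts as a hit.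

The separated molecules are one starting point of the count. The complex of the two partners offers a second, and from there the calculation has a barrier that comes to 30.5 kcal/mol in electronic energy above the complex of the two partners at ωB97M-V/def2-TZVP//B3LYP-D3(BJ)/def2-SVP in the gas phase. The two zeros can also be set apart on the level of the geometries. Counted from the complex of the two partners the barrier in electronic energy at B3LYP-D3(BJ)/def2-SVP in the gas phase is 3.9 kcal/mol higher than counted from the separated molecules. One caution: in a basis of this size each partner borrows the other's basis functions once the two are close, which lowers the complex and the transition state by a few kcal/mol against the separated molecules (basis-set superposition).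

The next question is what the level does when the geometries stay fixed. The barrier in electronic energy above the separated molecules in the gas phase, always with the saddle point and the minima on both sides as optimised at B3LYP-D3(BJ)/def2-SVP, comes to 22.3 kcal/mol at B3LYP-D3(BJ)/def2-SVP, 26.5 kcal/mol at B3LYP/6-31G(d), 26.7 kcal/mol at M06-2X/6-311+G(d,p), 23.2 kcal/mol at PBE0-D3(BJ)/def2-SVP and 27.8 kcal/mol at ωB97M-V/def2-TZVP. Against the level of the geometries, from B3LYP-D3(BJ)/def2-SVP to B3LYP/6-31G(d)//B3LYP-D3(BJ)/def2-SVP the barrier, counted from the separated molecules, rises by 4.2 kcal/mol; both barriers are in electronic energy in the gas phase. The next comparison is of the same kind: from B3LYP-D3(BJ)/def2-SVP to M06-2X/6-311+G(d,p)//B3LYP-D3(BJ)/def2-SVP the barrier, counted from the separated molecules, rises by 4.4 kcal/mol; both barriers are in electronic energy in the gas phase. A third level completes the set, and from B3LYP-D3(BJ)/def2-SVP to PBE0-D3(BJ)/def2-SVP//B3LYP-D3(BJ)/def2-SVP the barrier, counted from the separated molecules, moves by 0.9 kcal/mol: the two values count as about the same; both barriers are in electronic energy in the gas phase.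

The last variation is the medium. At B3LYP-D3(BJ)/def2-SVP, in electronic energy, a conductor-like polarizable continuum model of acetonitrile in place of the gas phase moves the barrier, counted from the separated molecules, by 0.5 kcal/mol: the two values count as about the same; at B3LYP-D3(BJ)/def2-SVP, in electronic energy, the SMD (solvation model based on density) continuum model of acetonitrile in place of the gas phase lowers the barrier, counted from the separated molecules, by 1.7 kcal/mol. For the second medium, at B3LYP-D3(BJ)/def2-SVP, in electronic energy, a conductor-like polarizable continuum model of toluene in place of the gas phase moves the barrier, counted from the separated molecules, by 0.2 kcal/mol: the two values count as about the same; at B3LYP-D3(BJ)/def2-SVP, in electronic energy, the SMD (solvation model based on density) continuum model of toluene in place of the gas phase moves the barrier, counted from the separated molecules, by 0.7 kcal/mol: the two values count as about the same.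

Where the step leads is the final question. The step ends with a reaction energy that comes to -14.7 kcal/mol in electronic energy between the separate, relaxed molecules of the two sides at ωB97M-V/def2-TZVP//B3LYP-D3(BJ)/def2-SVP in the gas phase. The blind forecast of -14.0 kcal/mol for the reaction energy in electronic energy between the separate, relaxed molecules of the two sides at ωB97M-V/def2-TZVP//B3LYP-D3(BJ)/def2-SVP in the gas phase proved 0.7 kcal/mol too high, which counts as a hit. The path has a reaction energy that comes to -12.0 kcal/mol in electronic energy between the minima at the two ends of the path at ωB97M-V/def2-TZVP//B3LYP-D3(BJ)/def2-SVP in the gas phase. The same path has a reaction energy that comes to -5.2 kcal/mol in electronic energy between the minima at the two ends of the path at B3LYP-D3(BJ)/def2-SVP in the gas phase.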